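In `COC(OC)[C@@H:6]1[C:9](=O)[CH:5]=[C:1]1Cl>>COC(OC)/[CH:6]=[C:1](/Cl)[CH:5]=[C:9]=O`, C9 carries the carbonyl oxygen, C1 carries the chlorine, C5 carries a hydrogen, and C6 carries a hydrogen and the dimethoxymethyl group. The reactant is a four-membered ring with one carbon-carbon double bond. Within that ring, C6 is bonded to both C1 and C9, and C5 links C9 to C1. Comparing the two sides, C9-C6 breaks, C9-C5 rises to a double bond, C1-C6 rises to a double bond, and C5-C1 drops to a single bond. The step drawn here, read from left to right, is an electrocyclic ring opening of a cyclobutenone to a vinylketene.

The forecaster reasoned that C9-C6 would have to stretch before the opening of the ring and incipient conjugation paid anything back. The forecaster expected the chlorine on C1 to do little to the barrier because that carbon would stay doubly bonded. The forecaster expected the dimethoxymethyl group on C6 to lower the barrier slightly as a weak donor to the developing double bond. For the overall energy, the opening of the ring would be offset by trading a strong carbon-carbon sigma bond and a normal ketone carbonyl for a ketene. Conjugation along the new chain should recover part of that cost. The forecaster concluded that the product would lie above the reactant.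

From here on, the level is ωB97M-V/def2-TZVP//B3LYP-D3(BJ)/def2-SVP in the gas phase and the energies are given in electronic energy, unless something else is named; a barrier is counted from the reactant at its lowest located minimum. The calculation places the saddle point at a barrier of 29.0 kcal/mol in electronic energy above the reactant at its lowest located minimum at ωB97M-V/def2-TZVP//B3LYP-D3(BJ)/def2-SVP in the gas phase. The blind forecast of 29.0 kcal/mol for the barrier in electronic energy above the reactant at its lowest located minimum at ωB97M-V/def2-TZVP//B3LYP-D3(BJ)/def2-SVP in the gas phase came out exactly right, which counts as a hit.

The same saddle point can be quoted in other kinds of energy. With the zero-point term included, it stands at a barrier of 27.4 kcal/mol in electronic energy with zero-point energy above the reactant at its lowest located minimum at ωB97M-V/def2-TZVP//B3LYP-D3(BJ)/def2-SVP in the gas phase. The thermal terms of the enthalpy then give a barrier of 27.4 kcal/mol in enthalpy above the reactant at its lowest located minimum at ωB97M-V/def2-TZVP//B3LYP-D3(BJ)/def2-SVP in the gas phase. The free energy of activation is the difference in Gibbs free energy between the saddle point and the reactant, and it is the quantity that enters a rate constant. The harmonic treatment gives a barrier of 27.5 kcal/mol in free energy (harmonic, 1 atm) above the reactant at its lowest located minimum at ωB97M-V/def2-TZVP//B3LYP-D3(BJ)/def2-SVP in the gas phase. Going from electronic energy to free energy (harmonic, 1 atm) at B3LYP-D3(BJ)/def2-SVP in the gas phase lowers the barrier, counted from the reactant at its lowest located minimum, by 1.5 kcal/mol. The other standard state yields a barrier of 27.5 kcal/mol in free energy (harmonic, 1 M) above the reactant at its lowest located minimum at ωB97M-V/def2-TZVP//B3LYP-D3(BJ)/def2-SVP in the gas phase. Treating the low modes separately gives a barrier of 27.4 kcal/mol in free energy (low modes after Grimme, 1 atm) above the reactant at its lowest located minimum at ωB97M-V/def2-TZVP//B3LYP-D3(BJ)/def2-SVP in the gas phase. That treatment, taken to the other standard state, yields a barrier of 27.4 kcal/mol in free energy (low modes after Grimme, 1 M) above the reactant at its lowest located minimum at ωB97M-V/def2-TZVP//B3LYP-D3(BJ)/def2-SVP in the gas phase.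

The path ends in the product. The step has a -2.3 kcal/mol reaction energy in electronic energy between the minima at the two ends of the path at ωB97M-V/def2-TZVP//B3LYP-D3(BJ)/def2-SVP in the gas phase. The same ends show a -4.6 kcal/mol reaction energy in electronic energy between the minima at the two ends of the path at B3LYP-D3(BJ)/def2-SVP in the gas phase. The two sides have a -0.7 kcal/mol reaction energy in electronic energy between the separate, relaxed molecules of the two sides at ωB97M-V/def2-TZVP//B3LYP-D3(BJ)/def2-SVP in the gas phase. The blind forecast of 4.0 kcal/mol for the reaction energy in electronic energy between the separate, relaxed molecules of the two sides at ωB97M-V/def2-TZVP//B3LYP-D3(BJ)/def2-SVP in the gas phase came out 4.7 kcal/mol too high.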